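Which bonds have to be made and broken, atom by atom, in `C=C[C:1]#[N+:5][O-:8].CCN(C)[C:9]#[N:6]>>C=C[c:1]1[n:5][o:8][c:9](N(C)CC)[n:6]1`?

As drawn, from left to right, this step is a 1,3-dipolar cycloaddition of a nitrile oxide to a cyano group. The two bonds to make are C1-N6 and O8-C9. Of bonds to break, the drawing has none: C1-N5 and N6-C9, each a triple bond on the left, stand as bonds of the new ring on the right. Now take the partners one at a time. The nitrile oxide carries a vinyl group on C1, and C1 is triply bonded to N5. N5 bears a formal positive charge and is singly bonded to O8, which bears a formal negative charge. In the other molecule, C9 and the terminal N6 make up the cyano group, and C9 also carries an amine nitrogen with one methyl and one ethyl group on it. C1-N6 joins the carbon of the nitrile oxide to the cyano nitrogen, and O8-C9 joins its oxygen to the cyano carbon. The product has a five-membered ring of C1, N5, O8, C9 and N6, with no formal charges, the vinyl group on C1 and the amine nitrogen on C9.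

The level is B3LYP-D3(BJ)/def2-SVP throughout, and the kind of energy is electronic; the geometries are those optimised in the gas phase, and a solvent model enters by single-point energies on them; as its zero a barrier has the separated molecules. This step's barrier is 6.0 kcal/mol in the gas phase and 11.5 kcal/mol in a conductor-like polarizable continuum model of acetonitrile, a shift of +5.5 kcal/mol with the change of medium. With 66 steps of this class counted, eight of ten shifts lie from +2.7 kcal/mol to +5.1 kcal/mol, around a median of +3.7 kcal/mol; this step belongs to those counted and lies above that span. If a further step of this class is in question, add 3.7 kcal/mol to the value in the gas phase, and the result estimates that step's barrier in the conductor-like model of acetonitrile; that estimate has a margin of 1.4 kcal/mol, the span's greatest distance from the median; the margin speaks of the shift alone and leaves open whether the continuum model is right. Carried out on this step, the rule gives 6.0 kcal/mol plus 3.7 kcal/mol, that is 9.7 kcal/mol; the calculation in the conductor-like model of acetonitrile gives 11.5 kcal/mol; the gap, 1.8 kcal/mol, lies outside the margin; the barrier in the gas phase, left as it is, lies 5.5 kcal/mol from the value computed in the conductor-like model of acetonitrile.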